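Take the reaction as drawn and read off the groups around the reacting atoms: `Fc1ccc([N:2]=[N+:6]=[N-:7])cc1.C/[CH:4]=[CH:1]/CC#N>>C[C@H:4]1[N:7]=[N:6][N:2](c2ccc(F)cc2)[C@@H:1]1CC#N`. On the azide, N2 carries the fluorophenyl ring, N6 is the central nitrogen and N7 is the terminal one. On the alkene, C4 bears a methyl group, while C1 bears a methylene group that leads on to the cyano group. What must change? N2-C1 forms, N7-C4 forms, and both C1-C4 and N2-N6 drop to a single bond. The product is drawn with a five-membered ring that contains both new bonds. As drawn, from left to right, this step is a 1,3-dipolar cycloaddition of an azide to an alkene.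

At the saddle point the reacting atoms form a ring of five atoms. That saddle point and the minima on both sides were optimised at B3LYP-D3(BJ)/def2-SVP, and every other level you meet here is a single point on those geometries. So what is open? How high is the barrier at each level, what is the reaction energy, and how far does each barrier differ from the value at the geometry's own level?

Let us fix the starting values. What follows is electronic energy at B3LYP-D3(BJ)/def2-SVP in the gas phase, with each barrier counted from the separated molecules, wherever nothing else is named. The calculation gives a barrier of 13.0 kcal/mol above the separated molecules, in electronic energy at B3LYP-D3(BJ)/def2-SVP in the gas phase. The same step has a reaction energy of -28.1 kcal/mol between the separate, relaxed molecules of the two sides, in electronic energy at B3LYP-D3(BJ)/def2-SVP in the gas phase.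

Now change the functional and keep the basis set: what comes out at PBE0-D3(BJ)/def2-SVP? You get a barrier of 13.1 kcal/mol above the separated molecules, in electronic energy at PBE0-D3(BJ)/def2-SVP//B3LYP-D3(BJ)/def2-SVP in the gas phase, alongside a reaction energy of -35.5 kcal/mol between the separate, relaxed molecules of the two sides, in electronic energy at PBE0-D3(BJ)/def2-SVP//B3LYP-D3(BJ)/def2-SVP in the gas phase. From B3LYP-D3(BJ)/def2-SVP to PBE0-D3(BJ)/def2-SVP//B3LYP-D3(BJ)/def2-SVP the barrier, counted from the separated molecules, moves by 0.1 kcal/mol: the two values count as about the same; both barriers are in electronic energy in the gas phase.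

Next, take M06-2X/6-31G(d), where functional and basis set both differ. Here you find a barrier of 16.1 kcal/mol above the separated molecules, in electronic energy at M06-2X/6-31G(d)//B3LYP-D3(BJ)/def2-SVP in the gas phase, with a reaction energy of -35.2 kcal/mol between the separate, relaxed molecules of the two sides, in electronic energy at M06-2X/6-31G(d)//B3LYP-D3(BJ)/def2-SVP in the gas phase. From B3LYP-D3(BJ)/def2-SVP to M06-2X/6-31G(d)//B3LYP-D3(BJ)/def2-SVP the barrier, counted from the separated molecules, rises by 3.1 kcal/mol; both barriers are in electronic energy in the gas phase.

The last three levels share one functional and differ in basis set. Start with ωB97X-D/def2-SVP. It yields a barrier of 17.3 kcal/mol above the separated molecules, in electronic energy at ωB97X-D/def2-SVP//B3LYP-D3(BJ)/def2-SVP in the gas phase, paired with a reaction energy of -35.0 kcal/mol between the separate, relaxed molecules of the two sides, in electronic energy at ωB97X-D/def2-SVP//B3LYP-D3(BJ)/def2-SVP in the gas phase. From B3LYP-D3(BJ)/def2-SVP to ωB97X-D/def2-SVP//B3LYP-D3(BJ)/def2-SVP the barrier, counted from the separated molecules, rises by 4.3 kcal/mol; both barriers are in electronic energy in the gas phase.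

What about ωB97X-D/6-311+G(d,p)? This single point brings a barrier of 18.0 kcal/mol above the separated molecules, in electronic energy at ωB97X-D/6-311+G(d,p)//B3LYP-D3(BJ)/def2-SVP in the gas phase, and beside it stands a reaction energy of -32.5 kcal/mol between the separate, relaxed molecules of the two sides, in electronic energy at ωB97X-D/6-311+G(d,p)//B3LYP-D3(BJ)/def2-SVP in the gas phase. From B3LYP-D3(BJ)/def2-SVP to ωB97X-D/6-311+G(d,p)//B3LYP-D3(BJ)/def2-SVP the barrier, counted from the separated molecules, rises by 5.0 kcal/mol; both barriers are in electronic energy in the gas phase.

That leaves ωB97X-D/def2-TZVP. There you read a barrier of 21.6 kcal/mol above the separated molecules, in electronic energy at ωB97X-D/def2-TZVP//B3LYP-D3(BJ)/def2-SVP in the gas phase, along with a reaction energy of -28.8 kcal/mol between the separate, relaxed molecules of the two sides, in electronic energy at ωB97X-D/def2-TZVP//B3LYP-D3(BJ)/def2-SVP in the gas phase. From B3LYP-D3(BJ)/def2-SVP to ωB97X-D/def2-TZVP//B3LYP-D3(BJ)/def2-SVP the barrier, counted from the separated molecules, rises by 8.6 kcal/mol; both barriers are in electronic energy in the gas phase.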